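`C1CC1[C@H:5]1[CH:8]=[N:6][CH2:3]1>>C1CC1/[CH:5]=[CH:8]\[N:6]=[CH2:3]`

`CCOC(=O)[C@H:5]1[CH:8]=[N:6][CH2:3]1>>CCOC(=O)/[CH:5]=[CH:8]\[N:6]=[CH2:3]`

Taken from left to right as drawn, the one reaction is a four-electron ring opening of a 1-azetine and so is the other.

The same four reacting atoms, C5, C8, N6 and C3, and the same bond changes belong to both reactions. The left-hand side of the cyclopropyl member and of the ethoxycarbonyl member is a four-membered ring with one nitrogen atom. In that ring, C8 is double-bonded to N6, and C3 is joined to both N6 and C5. The right-hand side of each is an open chain, C5, C8, N6, C3, with two double bonds. The C5-C3 bond breaks, so the ring is gone. C5-C8 rises to a double bond, N6-C3 rises to a double bond, and C8-N6 drops to a single bond. The one group that is changed stands on C5: a cyclopropyl group in the cyclopropyl member, an ethoxycarbonyl group in the ethoxycarbonyl member. It is bonded directly to this atom, a ring carbon on the left-hand side and a chain-end carbon on the right-hand side.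

The level B3LYP-D3(BJ)/def2-SVP and the gas phase are common to the four reaction energies; lower means more negative or less positive, and a lower member is named only where the two differ by more than 1.0 kcal/mol; reactants and products keep the structures optimised at B3LYP-D3(BJ)/def2-SVP, where their harmonic frequencies are computed as well; either member's reaction energy is a difference between the reactant and the product, each at its lowest located minimum: right-hand side less left-hand side; in the free energies the temperature is 298.15 K and each molecule is an ideal gas at 1 atm.

For the reaction energy in electronic energy the calculation returns -12.1 kcal/mol for the cyclopropyl member and -10.1 kcal/mol for the ethoxycarbonyl member; the difference comes to 2.0 kcal/mol, and the lower value belongs to the cyclopropyl member.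

The cyclopropyl member's reaction energy in free energy amounts to -13.6 kcal/mol, the ethoxycarbonyl member's to -10.7 kcal/mol; the cyclopropyl member's reaction energy is the lower of the two, by 2.9 kcal/mol.

The difference, the ethoxycarbonyl member's reaction energy less the cyclopropyl member's, is what a formal exchange would cost or give: the ethoxycarbonyl member's reaction forwards together with the cyclopropyl member's backwards.

On going from electronic energy to free energy the reaction energy of the cyclopropyl member shifts by -1.5 kcal/mol, the one of the ethoxycarbonyl member by -0.6 kcal/mol: the difference goes from +2.0 kcal/mol to +2.9 kcal/mol, a change of 0.9 kcal/mol.

For 313 pairs from 264 reactions of the class, the median sizes are 1.5 kcal/mol for the shift of a reaction energy and 0.4 kcal/mol for the change of a difference; in eight pairs out of ten the change stays at 1.0 kcal/mol or less; ranking is possible in electronic energy for 232 pairs: in free energy the ranking comes out the same in 198, opposite in none, too close to call in 34; that count includes this pair.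

Given a further pair from this class, the difference in electronic energy is kept as the estimate in free energy, with 1.0 kcal/mol either way covering eight cases out of ten; in 198 of the 232 ranked pairs the lower member stays the same; the 0.4 kcal/mol of a difference compares with 1.5 kcal/mol for a reaction energy on its own: at least double; whether the harmonic treatment is right in itself, these counts do not say.

For this pair the rule is off by 0.9 kcal/mol, a miss within the 1.0 kcal/mol that covers eight pairs in ten; the ranking is the same both times: the cyclopropyl member lies lower in electronic energy and in free energy.

How often such an estimate holds was counted on some computed cases of the class; for further cases it may hold less often.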